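In `C=C/[CH:9]=[N+:5](/C)[O-:3].C[C:4](C)=[CH:1]C(F)F>>C=C[C@@H:9]1[N:5](C)[O:3][C:4](C)(C)[C@H:1]1C(F)F`, the bonds C9-C1 and O3-C4 have to form. C9-N5 and C1-C4 each drop to a single bond. The step drawn here, read from left to right, is a 1,3-dipolar cycloaddition of a nitrone to an alkene. The nitrone carries a vinyl group on C9 and a methyl group on N5; the alkene carries two methyl groups on C4 and a difluoromethyl group on C1. In the product, C9, N5, O3, C4 and C1 make up a ring of five atoms.

The saddle point and the minima on both sides were optimised at B3LYP-D3(BJ)/def2-SVP. At the saddle point the reacting atoms form a ring of five atoms, and the transition state is endo, with the difluoromethyl group as reference. Every other level here is a single point on those geometries. How high is the barrier, and what does each change of level do to it? What becomes of the reaction energy?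

Unless the sentence names something else, read every energy as electronic energy at B3LYP-D3(BJ)/def2-SVP in the gas phase and every barrier as measured from the separated molecules. The shifts come one level at a time, beginning with the two other basis sets on the functional of the geometry. For the first basis set, set against B3LYP-D3(BJ)/def2-SVP, B3LYP-D3(BJ)/6-31G(d)//B3LYP-D3(BJ)/def2-SVP moves the barrier, counted from the separated molecules, by 0.2 kcal/mol: the two values count as about the same; both barriers are in electronic energy in the gas phase. For the second, set against B3LYP-D3(BJ)/def2-SVP, B3LYP-D3(BJ)/def2-TZVP//B3LYP-D3(BJ)/def2-SVP raises the barrier, counted from the separated molecules, by 7.8 kcal/mol; both barriers are in electronic energy in the gas phase. A different functional now takes up the same two basis sets. For the first of them, set against B3LYP-D3(BJ)/def2-SVP, M06-2X/6-31G(d)//B3LYP-D3(BJ)/def2-SVP moves the barrier, counted from the separated molecules, by 0.4 kcal/mol: the two values count as about the same; both barriers are in electronic energy in the gas phase. For the second, set against B3LYP-D3(BJ)/def2-SVP, M06-2X/def2-TZVP//B3LYP-D3(BJ)/def2-SVP raises the barrier, counted from the separated molecules, by 7.0 kcal/mol; both barriers are in electronic energy in the gas phase. The last level has a third functional on the basis set of the geometry. There, set against B3LYP-D3(BJ)/def2-SVP, PBE0-D3(BJ)/def2-SVP//B3LYP-D3(BJ)/def2-SVP lowers the barrier, counted from the separated molecules, by 1.1 kcal/mol; both barriers are in electronic energy in the gas phase.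

Now the barriers themselves, in the same order of levels. The geometry's own level places the saddle point at a 7.1 kcal/mol barrier above the separated molecules, in electronic energy at B3LYP-D3(BJ)/def2-SVP in the gas phase. The next level in the series yields a 7.3 kcal/mol barrier above the separated molecules, in electronic energy at B3LYP-D3(BJ)/6-31G(d)//B3LYP-D3(BJ)/def2-SVP in the gas phase. The calculation then arrives at a 14.9 kcal/mol barrier above the separated molecules, in electronic energy at B3LYP-D3(BJ)/def2-TZVP//B3LYP-D3(BJ)/def2-SVP in the gas phase. The change of functional brings a 7.5 kcal/mol barrier above the separated molecules, in electronic energy at M06-2X/6-31G(d)//B3LYP-D3(BJ)/def2-SVP in the gas phase. Its second basis set yields a 14.1 kcal/mol barrier above the separated molecules, in electronic energy at M06-2X/def2-TZVP//B3LYP-D3(BJ)/def2-SVP in the gas phase. The series closes with a 6.0 kcal/mol barrier above the separated molecules, in electronic energy at PBE0-D3(BJ)/def2-SVP//B3LYP-D3(BJ)/def2-SVP in the gas phase.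

The product side comes next, level by level. The starting entry is a reaction energy that comes to -27.7 kcal/mol between the separate, relaxed molecules of the two sides, in electronic energy at B3LYP-D3(BJ)/def2-SVP in the gas phase. The second entry is a reaction energy that comes to -28.5 kcal/mol between the separate, relaxed molecules of the two sides, in electronic energy at B3LYP-D3(BJ)/6-31G(d)//B3LYP-D3(BJ)/def2-SVP in the gas phase. The third is a reaction energy that comes to -19.6 kcal/mol between the separate, relaxed molecules of the two sides, in electronic energy at B3LYP-D3(BJ)/def2-TZVP//B3LYP-D3(BJ)/def2-SVP in the gas phase. The fourth is a reaction energy that comes to -39.2 kcal/mol between the separate, relaxed molecules of the two sides, in electronic energy at M06-2X/6-31G(d)//B3LYP-D3(BJ)/def2-SVP in the gas phase. The fifth is a reaction energy that comes to -31.6 kcal/mol between the separate, relaxed molecules of the two sides, in electronic energy at M06-2X/def2-TZVP//B3LYP-D3(BJ)/def2-SVP in the gas phase. The list ends with a reaction energy that comes to -34.5 kcal/mol between the separate, relaxed molecules of the two sides, in electronic energy at PBE0-D3(BJ)/def2-SVP//B3LYP-D3(BJ)/def2-SVP in the gas phase.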